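How far along its path does the saddle point lie when this pair of molecules reacts, and does this step go with the others of its class?

Begin with the groups that sit on the reacting atoms, as the drawing has them: `COC(OC)[C:8]#[N+:9][S-:1].C[C:5]#[C:2]C=O>>COC(OC)[c:8]1[n:9][s:1][c:2](C=O)[c:5]1C`. As drawn, from left to right, this step is a 1,3-dipolar cycloaddition of a nitrile sulfide to an alkyne.

Take the left-hand molecule, `COC([C:8]#[N+:9][S-:1])OC`. Its reacting chain runs S1, N9, C8, with a formal negative charge on S1 and a formal positive charge on N9, and a triple bond joins C8 to N9. C8 carries one substituent, an acetal carbon that holds two methoxy groups and a hydrogen. That acetal carbon stands next to the reacting atom C8 and takes no part in the bond changes. S1 carries nothing beyond its bond to N9.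

The right-hand molecule, `C[C:5]#[C:2]C=O`, is an alkyne with two different ends. C5 bears a methyl group. C2 bears a formyl group, the aldehyde, with its carbonyl carbon directly on C2. Each alkyne carbon has one substituent and no hydrogen.

Now the bonds. Two new bonds form, and they join the ends of the two molecules. C8-C5 forms, a new bond between the nitrile carbon and the methyl-bearing alkyne carbon. S1-C2 forms, a new bond between the sulfur and the formyl-bearing alkyne carbon. No pair of atoms comes apart in this step. C8-N9 and C5-C2, both drawn as triple bonds on the left, end as bonds of the new ring on the right.

The product, `COC(OC)[c:8]1[n:9][s:1][c:2](C=O)[c:5]1C`, holds a five-membered ring with one sulfur, one nitrogen and three carbons. Going round that ring, the atoms run C8, N9, S1, C2, C5, and back to C8. Every substituent stays where it stood: the acetal carbon on C8, the formyl group on C2, the methyl group on C5. The charges drawn on S1 and N9 are gone, and the product as drawn has no formal charges.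

How far a bond has come means the share that it has made of its change in Wiberg bond order between the path's two ends; energies are electronic, at B3LYP-D3(BJ)/def2-SVP, in the gas phase, counted from the complex of the two partners. The barrier comes to 14.7 kcal/mol, the reaction energy to -73.0 kcal/mol. The saddle point has C8-C5 at 2.47 Å (bond order 0.18) and S1-C2 at 2.63 Å (bond order 0.21). 16%: so far, on the mean, the two forming bonds have come at the saddle point; over 205 steps of the class, computed alike, the median is 18%, and the middle eight tenths run from 16% to 20%: this step lies at the lower edge of that span, within a point of its end. These steps split at their median reaction energy, -75.4 kcal/mol: the more downhill half has its saddle points at a median of 17%, the other half at 19%: in this class the bonds have come less far at the saddle points of the more downhill steps; this step is of the less downhill half. Three classes computed alike, in the order of their median reaction energies, each with that median and with the median of how far the bonds have come at its saddle points: this step's own class, 205 steps: -75.4 kcal/mol, 18%; 142 steps of the kind a loss of carbon dioxide from a beta-lactone ([2+2] cycloreversion to an alkene): -14.7 kcal/mol, 59%; 49 steps of the kind a loss of carbon monoxide from a pyrrole-2,3-dione to an imidoylketene: +39.7 kcal/mol, 75%. Eight of ten or more of the steps of this step's class keep within 2 points of its median; allow for as much on a next step of the class; less far the more downhill that next step is. At the more reliable ωB97M-V/def2-TZVP the median reaction energy for this step's class would be about -83 kcal/mol in place of -75.4 kcal/mol. At ωB97M-V/def2-TZVP the median reaction energy for the loss of carbon monoxide from a pyrrole-2,3-dione to an imidoylketene would be about +31 kcal/mol in place of +39.7 kcal/mol.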